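On seeing `[H]/N=[CH:6]\[CH:4]=[C:3]=[CH:5]C` beside `[H]/N=[CH:6]\[C@@H:5](C)[C:3]#[CH:4]`, the forecaster thought of a migration: the carbon that carries the imine group leaves one end of a three-carbon cumulated chain and arrives at the other end. The drawn structures allow that reading. In the reactant C6 is bonded to C4, and C4, C3 and C5 make up the chain, with a methyl group on C5. In the product C6 is bonded to C5, which has become a centre with four different partners, and C3 and C4 are left as a terminal triple bond. C6-C4 breaks and C6-C5 forms, and nothing else in the skeleton is rearranged.

The forecaster reasoned that the migrating carbon would have to be partly bonded to both chain ends at once, passing over the middle carbon. It reasoned that a shift of this kind should be intrinsically difficult. The forecaster thought the imine group could help somewhat by taking up electron density, but it expected no strong relief, since no lone pair or heteroatom would bridge the gap directly. The methyl group was thought to give some support to positive character on its carbon. From this the forecaster inferred a barrier of the kind it associated with formally forbidden carbon shifts through a bridged geometry.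

On geometry, the forecaster argued that the two chain ends should be almost equivalent and that the reaction should be close to thermoneutral. It therefore expected a nearly symmetric saddle point with both bonds to the migrating carbon stretched to a like degree. The forecaster judged that the forming bond would be the slightly longer one, since the product bond should be to a saturated carbon that also bears the methyl group. The position along the path was guessed to be central.

Geometry comes first in what follows. In the optimised saddle point the reacting atoms C6, C4, C3 and C5 form a ring of four atoms, and the structure has a single imaginary frequency of 730i cm-1. The new bond is found as C6-C5 measuring 2.17 Å at the transition state, against C6-C5 measuring 1.53 Å at the product end of the path. On this distance, the blind forecast of 2.15 Å for C6-C5 at the transition state came out 0.02 Å too short, which counts as a hit. The bond being given up appears as C6-C4 measuring 2.11 Å, set against C6-C4 measuring 1.49 Å at the reactant end of the path. The blind forecast of 2.08 Å for C6-C4 at the transition state came out 0.03 Å too short, which counts as a hit.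

For the electronic side of the saddle point a convention is needed: by bond order is meant the Wiberg bond order in the IAO basis, by charge the IAO charge, at B3LYP-D3(BJ)/def2-SVP. The migrating carbon is tied to the chain ends through C6-C5 with a bond order of 0.31 at the transition state and C6-C4 with a bond order of 0.32. Within the chain the calculation has C4-C3 with a bond order of 2.21 and C5-C3 with a bond order of 1.32. Expressed as progress, C6-C5 has covered 30% of the way to its product bond order, and C6-C4 has covered 71% of the way to its product bond order. The path itself has a simple form, in that the path has a single stage. Averaging gives the overall measure: the two forming and breaking bonds have made 50% of their change in bond order on average at the transition state. As to where the saddle point lies, the blind forecast that the transition state would be central holds: this is a central transition state.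

The charges can be followed from the reactant end. The migrating carbon goes from C6 with a charge of 0.04 e at the reactant end of the path to C6 with a charge of 0.17 e at the transition state. The carbon it leaves goes from C4 with a charge of -0.22 e at the reactant end of the path to C4 with a charge of -0.31 e at the transition state.

What remains is the cost of reaching this four-membered arrangement. Throughout, energies are given in electronic energy at M06-2X/def2-TZVP//B3LYP-D3(BJ)/def2-SVP in the gas phase, unless something else is named, and a barrier is counted from the minimum at the reactant end of the path. The two minima are separated by a reaction energy in electronic energy between the minima at the two ends of the path at M06-2X/def2-TZVP//B3LYP-D3(BJ)/def2-SVP in the gas phase that comes to 5.9 kcal/mol. At this level the reaction is more uphill than the forecaster's guess of close to thermoneutral. The climb to the saddle point comes out as a barrier of 81.4 kcal/mol in electronic energy above the minimum at the reactant end of the path at M06-2X/def2-TZVP//B3LYP-D3(BJ)/def2-SVP in the gas phase. Here the blind forecast of 44.0 kcal/mol for the barrier in electronic energy above the minimum at the reactant end of the path at M06-2X/def2-TZVP//B3LYP-D3(BJ)/def2-SVP in the gas phase came out 37.4 kcal/mol too low.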